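The forecaster could see the drawn structures, the list of bonds that change, and the method to be used. It could see no energy, no length and no bond order from the calculation.

What do the structures say? The reactant is `C[C:7](OO)([OH:2])[CH:9](C)C`. C7 carries a methyl group, a hydroperoxy group, the hydroxyl group made of O2 and H2, and an isopropyl group attached through C9. The products are `C[C:7](OO)=[O:2]` and `C[CH2:9]C`. C9-C7 breaks and H2-O2 breaks, while C9-H2 forms. C7-O2 rises to a double bond. The atoms C7, O2, H2 and C9 close a ring of four atoms at the transition state.

How high would the barrier be? The forecaster reasoned that a hydrogen passing between oxygen and carbon at an acute angle would have poor orbital overlap. It thought that C9 would have to accept the hydrogen as something like a proton while it took on carbanion-like character. The forecaster judged that the substituents would give only limited help. It argued that nothing in the molecule could spread the developing charge out, so the climb was expected to be very costly.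

What would the saddle point look like? The forecaster pictured the hydrogen roughly midway in its transfer. It expected the bond to oxygen to be stretched and the new bond to carbon to be still long. The forecaster reasoned that bond making and bond breaking should be comparably advanced, so it guessed a central transition state.

Now to the calculated geometry, beginning with the bond that is made. The optimised saddle point has C9-H2 at 1.42 Å at the transition state, and the same bond ends as C9-H2 at 1.10 Å at the product end of the path. On this distance, the blind forecast of 1.45 Å for C9-H2 at the transition state is 0.03 Å longer than the calculated value and counts as a hit.

Where does the hydrogen stand relative to the oxygen it leaves? The path starts with H2-O2 at 0.97 Å at the reactant end of the path, and the saddle point shows H2-O2 at 1.27 Å at the transition state. The forecast of 1.25 Å for H2-O2 is 0.02 Å shorter than the calculated value and counts as a hit.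

The carbon-carbon bond completes the ring. It goes from C9-C7 at 1.55 Å at the reactant end of the path to C9-C7 at 2.01 Å at the transition state.

How far has each bond come in terms of bond order? A convention is needed here: by bond order is meant the Wiberg bond order in the IAO basis, by charge the IAO charge, at B3LYP-D3(BJ)/def2-SVP. By that count, C9-H2 has covered 28% of the way to its product bond order at the transition state, and H2-O2 has covered 63% of the way to its product bond order. For the carbon-carbon bond, C9-C7 has covered 55% of the way to its product bond order. By this measure, bond breaking runs ahead of bond making, whereas the forecaster had expected the two to be comparably advanced. Over the set, on average the three forming and breaking bonds stand at 48% of their change in bond order. Regarding the place of the saddle point on the path, the blind forecast that the transition state would be central holds: the transition state is central.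

What does the climb cost? For the energies, the level is ωB97M-V/def2-TZVP//B3LYP-D3(BJ)/def2-SVP in the gas phase and the energies are given in electronic energy, unless something else is named; a barrier is counted from the minimum at the reactant end of the path. The two ends of the path are separated by a reaction energy in electronic energy between the minima at the two ends of the path at ωB97M-V/def2-TZVP//B3LYP-D3(BJ)/def2-SVP in the gas phase that comes to -5.8 kcal/mol. The geometry level itself yields a barrier in electronic energy above the minimum at the reactant end of the path at B3LYP-D3(BJ)/def2-SVP in the gas phase that comes to 73.4 kcal/mol. A second functional on the same geometries leads to a barrier in electronic energy above the minimum at the reactant end of the path at M06-2X/def2-TZVP//B3LYP-D3(BJ)/def2-SVP in the gas phase that comes to 77.7 kcal/mol. The reference treatment arrives at a barrier in electronic energy above the minimum at the reactant end of the path at ωB97M-V/def2-TZVP//B3LYP-D3(BJ)/def2-SVP in the gas phase that comes to 77.0 kcal/mol. Against that number, the blind forecast of 78.0 kcal/mol for the barrier in electronic energy above the minimum at the reactant end of the path at ωB97M-V/def2-TZVP//B3LYP-D3(BJ)/def2-SVP in the gas phase lies 1.0 kcal/mol over the calculated value and counts as a hit.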